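`CC(=O)c1ccc(-[c:2]2[n:1][n:9][n:5](C)[n:3]2)o1`

Start with the ring on the left of the drawing: five atoms, C2 and four nitrogens. C2 carries a furan ring, and that furan carries an acetyl group. N5 carries a methyl group, N3 sits between C2 and N5, and N1 and N9 bear no group at all. The reaction as drawn is `CC(=O)c1ccc(-[c:2]2[n:1][n:9][n:5](C)[n:3]2)o1>>CC(=O)c1ccc([C:2]#[N+:3][N-:5]C)o1.[N:1]#[N:9]`.

The step drawn here, read from left to right, is a loss of dinitrogen from a 2,5-disubstituted tetrazole to a nitrile imine.

The bonds that break are C2-N1 and N5-N9. N1 and N9 leave as dinitrogen, while C2, N3 and N5 stay on the furan as a short chain with the methyl group on N5.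

The forecaster reasoned that two ring bonds would have to stretch while the ring's pi system was disrupted and the dinitrogen triple bond had yet to develop. The forecaster thought that the furan on C2 would delocalize the charge of the new dipole and ease the barrier. The forecaster expected the step to end uphill in electronic energy. It reasoned that the nitrile imine would be a high-energy dipole, and that dinitrogen would repay only part of the cost.

For the energies, the level is ωB97M-V/def2-TZVP//B3LYP-D3(BJ)/def2-SVP in the gas phase, the energies are given in electronic energy and a barrier is counted from the reactant at its lowest located minimum, unless something else is named. As to the climb, the blind forecast of 41.0 kcal/mol for the barrier in electronic energy above the reactant at its lowest located minimum at ωB97M-V/def2-TZVP//B3LYP-D3(BJ)/def2-SVP in the gas phase proved 11.3 kcal/mol too low. The calculation gives a 52.3 kcal/mol barrier at ωB97M-V/def2-TZVP//B3LYP-D3(BJ)/def2-SVP in the gas phase, in electronic energy, above the reactant at its lowest located minimum. Counting zero-point energy leaves a 48.5 kcal/mol barrier at ωB97M-V/def2-TZVP//B3LYP-D3(BJ)/def2-SVP in the gas phase, in electronic energy with zero-point energy, above the reactant at its lowest located minimum. Enthalpy comes out as a 49.2 kcal/mol barrier at ωB97M-V/def2-TZVP//B3LYP-D3(BJ)/def2-SVP in the gas phase, in enthalpy, above the reactant at its lowest located minimum. The free-energy count has a 47.4 kcal/mol barrier at ωB97M-V/def2-TZVP//B3LYP-D3(BJ)/def2-SVP in the gas phase, in free energy (harmonic, 1 atm), above the reactant at its lowest located minimum. On the molar standard state the entry is a 47.4 kcal/mol barrier at ωB97M-V/def2-TZVP//B3LYP-D3(BJ)/def2-SVP in the gas phase, in free energy (harmonic, 1 M), above the reactant at its lowest located minimum.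

The treatment of low modes after Grimme places each vibration's entropy between that of a harmonic oscillator and that of a free rotor, closer to the rotor the softer the vibration, while zero-point energy and enthalpy stay harmonic. With that treatment we get a 47.7 kcal/mol barrier at ωB97M-V/def2-TZVP//B3LYP-D3(BJ)/def2-SVP in the gas phase, in free energy (low modes after Grimme, 1 atm), above the reactant at its lowest located minimum. The molar standard state then brings a 47.7 kcal/mol barrier at ωB97M-V/def2-TZVP//B3LYP-D3(BJ)/def2-SVP in the gas phase, in free energy (low modes after Grimme, 1 M), above the reactant at its lowest located minimum.

The path also has a starting point of its own, and from there the calculation shows a 52.3 kcal/mol barrier at ωB97M-V/def2-TZVP//B3LYP-D3(BJ)/def2-SVP in the gas phase, in electronic energy, above the minimum at the reactant end of the path.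

Now for where the step leads. The step ends at a 24.6 kcal/mol reaction energy at ωB97M-V/def2-TZVP//B3LYP-D3(BJ)/def2-SVP in the gas phase, in electronic energy, between the minima at the two ends of the path. The geometry level reports a 22.4 kcal/mol reaction energy at B3LYP-D3(BJ)/def2-SVP in the gas phase, in electronic energy, between the minima at the two ends of the path. The separated products stand at a 25.9 kcal/mol reaction energy at ωB97M-V/def2-TZVP//B3LYP-D3(BJ)/def2-SVP in the gas phase, in electronic energy, between the separate, relaxed molecules of the two sides. The blind forecast of 20.0 kcal/mol for the reaction energy in electronic energy between the separate, relaxed molecules of the two sides at ωB97M-V/def2-TZVP//B3LYP-D3(BJ)/def2-SVP in the gas phase proved 5.9 kcal/mol too low.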